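Bonds to be made and broken, by atom label, in `CN(C)C(=O)[CH:7]=[N+:4]=[N-:1].C1[CH:9]=[CH:2]1>>CN(C)C(=O)[C@@H:7]1[N:4]=[N:1][C@H:2]2C[C@@H:9]12`: C7-C9 and N1-C2 are the new ones. As drawn, from left to right, this step is a 1,3-dipolar cycloaddition of a diazo compound to an alkene.

Left side, molecule one: `CN(C)C(=O)[CH:7]=[N+:4]=[N-:1]`, a diazo compound. Its C7 carries one hydrogen and the carbonyl carbon of a dimethylamide group, and it is double-bonded to N4. N4 has the formal plus charge, and the terminal N1 has the formal minus charge. Molecule two: `[CH:2]1=[CH:9]C1`, cyclopropene, a three-membered carbon ring with C9 and C2 as its double-bonded pair, each with one hydrogen, and a methylene carbon closing the ring.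

Right side: `CN(C)C(=O)[C@@H:7]1[N:4]=[N:1][C@H:2]2C[C@H:9]21`, one bicyclic molecule with no formal charges. C7, N4, N1, C2 and C9 make a five-membered ring, with a nitrogen-nitrogen double bond between N4 and N1. That ring shares C9-C2 with a three-membered ring holding the methylene carbon. No bond is lost outright: C7-N4 drops to a single bond, and C9-C2 drops to a single bond. C7, C2 and C9 are stereocentres in the drawing of the product.

By reaction energy is meant the difference between the separate, relaxed molecules of the two sides; all energies are electronic energies in the gas phase; the geometries come from B3LYP-D3(BJ)/def2-SVP and stay the same at both levels. From B3LYP/def2-SVP to B3LYP-D3(BJ)/def2-SVP this step's reaction energy goes from -50.7 kcal/mol to -56.8 kcal/mol: a shift of -6.1 kcal/mol. Over 719 counted steps of this class, the shift has its median at -7.8 kcal/mol; -9.7 kcal/mol to -6.3 kcal/mol holds eight of ten; among those counted, this step lies over that span. For a further step in this class, the estimate of the reaction energy at B3LYP-D3(BJ)/def2-SVP is the value at B3LYP/def2-SVP less 7.8 kcal/mol, give or take 1.9 kcal/mol, that span's farthest reach from its median; the margin tells how well the one level can stand in for the other in this class, not how accurate either is. Applied to this step, the rule turns -50.7 kcal/mol into -58.5 kcal/mol (less 7.8 kcal/mol); at B3LYP-D3(BJ)/def2-SVP the calculation gives -56.8 kcal/mol; the difference, 1.7 kcal/mol, is inside the margin; since the margin is the span's longer side, a step beyond the end nearer the median can still lie inside it.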